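Which bonds have to be made and broken in `C[C:8](C)=[CH:4]F.CC(C)[C:7](=[O:6])[O:9][OH:5]>>C[C:8]1(C)[C@@H:4](F)[O:5]1.CC(C)[C:7]([OH:6])=[O:9]`, and what is each molecule on its two sides?

The step drawn here, read from left to right, is an epoxidation of an alkene by a peracid (the Prilezhaev reaction).

Three bonds have to be made, C8-O5, C4-O5 and H5-O6, and two have to be broken, O5-H5 and O5-O9. On the left stands the alkene `C[C:8](C)=[CH:4]F`, with a double bond between C8 and C4. C8 carries two methyl groups, and C4 carries a fluorine atom. Beside it stands the peracid `CC(C)[C:7](=[O:6])[O:9][OH:5]`, with an isopropyl group on C7. In this molecule C7 is double-bonded to the carbonyl oxygen O6 and single-bonded to O9, the inner oxygen of the peroxide chain. O5 is the outer oxygen of that chain and bears H5.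

On the right, O5 bridges C8 and C4 in `C[C:8]1(C)[O:5][C@@H:4]1F`. This molecule is an epoxide, and its ring has three members. C8-C4 drops to a single bond, and C4 is drawn with a defined configuration. The second molecule on the right is the carboxylic acid `CC(C)[C:7](=[O:9])[OH:6]`, where the former H5 sits on O6. C7-O6 drops to a single bond, and O9-C7 rises to a double bond, which makes O9 the carbonyl oxygen of the acid.

The level is B3LYP-D3(BJ)/def2-SVP in the gas phase, for geometries and harmonic frequencies too; the two reaction energies told here are taken between the separate, relaxed molecules of the two sides, as the product side's energy less the reactant side's; throughout this class two molecules become two others; 298.15 K, every species an ideal gas at 1 atm. This step has an electronic reaction energy of -55.2 kcal/mol; in free energy it stands at -53.2 kcal/mol: a correction of +2.0 kcal/mol. By itself the entropy term is +1.2 kcal/mol: no molecule is gained or lost, so little free motion is traded for vibration or back; the rest of the correction, +0.8 kcal/mol, is zero-point energy and thermal enthalpy. Class aside, over 2,071 computed steps in which two molecules become two others, none larger than 23 non-hydrogen atoms, the median correction is +1.9 kcal/mol, four in five from +0.1 kcal/mol to +3.7 kcal/mol; where no class is known, add 1.9 kcal/mol to the electronic reaction energy and keep a margin of 1.8 kcal/mol. A step run backwards has the opposite correction, though, so that estimate holds only for steps like those counted. +1.9 kcal/mol is the median correction of 503 counted steps of this one class; four in five of them lie from +1.4 kcal/mol to +2.4 kcal/mol; the step told here stands inside that range. For a further step of the class: add 1.9 kcal/mol to its electronic reaction energy to obtain the one in free energy; margin 0.5 kcal/mol (how far that range reaches from its median); what the margin covers is the correction's spread, not the error of a reaction energy. For this step the count of molecules alone leads to -53.3 kcal/mol, the calculation to -53.2 kcal/mol: a gap of 0.1 kcal/mol, inside the count's margin of 1.8 kcal/mol. The class's rule on this step: -55.2 kcal/mol plus 1.9 kcal/mol gives -53.3 kcal/mol, 0.1 kcal/mol from the computed -53.2 kcal/mol, inside the class's margin of 0.5 kcal/mol; the two estimates are equally close.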